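`FC(F)(F)[CH2:10]/[CH:8]=[CH:3]\[CH:7]=[CH:1]/[CH:11]=[CH2:4]`

The bond H10-C10 has to break and the bond H10-C4 has to form, as the trifluoromethyl member draws it: `FC(F)(F)[CH2:10]/[CH:8]=[CH:3]\[CH:7]=[CH:1]/[CH:11]=[CH2:4]>>FC(F)(F)/[CH:10]=[CH:8]/[CH:3]=[CH:7]\[CH:1]=[CH:11]/[CH3:4]`. The carbons run C10, C8, C3, C7, C1, C11, C4 along a chain of seven, and H10 passes from one end of that chain to the other. Along the way, C10-C8, C3-C7 and C1-C11 each rise to a double bond, and C8-C3, C7-C1 and C11-C4 each drop to a single bond.

The second member is `[CH2:4]=[CH:11]/[CH:1]=[CH:7]\[CH:3]=[CH:8]/[CH2:10]C1CCC1`, with a cyclobutyl group where the first has its trifluoromethyl group. Everything else in the two chains is drawn alike. The group stands on C10. That carbon is itself a reacting atom: it gives up H10 and ends in the new double bond to C8. What does this one exchange do to the barrier? Does H10 sit differently between its two carbons at the saddle point? Does C10 carry a different charge there? And where does each reaction end?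

The barrier comes down to the energies of the reactant and the saddle point. Throughout, energies are given in electronic energy at ωB97M-V/def2-TZVP//B3LYP-D3(BJ)/def2-SVP in the gas phase, unless something else is named, and a barrier is counted from the reactant at its lowest located minimum. In the calculation, from the cyclobutyl member to the trifluoromethyl member the barrier in electronic energy above the reactant at its lowest located minimum at ωB97M-V/def2-TZVP//B3LYP-D3(BJ)/def2-SVP in the gas phase goes up by 1.2 kcal/mol, from 26.9 kcal/mol to 28.1 kcal/mol.

Now the saddle points, beginning at the carbon that bears the group, with H10-C10, and then its partner H10-C4. For what comes next, by bond order is meant the Wiberg bond order in the IAO basis, by charge the IAO charge, at B3LYP-D3(BJ)/def2-SVP. In the optimised structures, H10-C4 at the transition state of the trifluoromethyl member, 1.36 Å, and H10-C10, 1.38 Å, are about the same, and H10-C4 at the transition state of the cyclobutyl member, 1.39 Å, is longer than H10-C10, 1.35 Å. Which of the two bonds has come further in each member? At the transition state of the trifluoromethyl member, H10-C10 and H10-C4 are about equally far along, and at the transition state of the cyclobutyl member, H10-C10 and H10-C4 are about equally far along. Where does each saddle point stand on the path? Here the transition state is central in both members. Set side by side, the two members are about the same in the H10-C4 distance, the H10-C10 distance, the charge on H10 and the charge on C4, all at the transition state.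

What charge sits on C10 in each member? The charge on C10 at the transition state of the trifluoromethyl member, -0.25 e, is more negative than that at the transition state of the cyclobutyl member, -0.18 e.

The product of each reaction has C10 joined to C8 by a double bond, and C4 stands at the end of the chain as a methyl carbon. How do the two sides compare in energy? The reaction energy in electronic energy between the separate, relaxed molecules of the two sides at ωB97M-V/def2-TZVP//B3LYP-D3(BJ)/def2-SVP in the gas phase for the trifluoromethyl member, -0.2 kcal/mol, is higher than that for the cyclobutyl member, -2.7 kcal/mol.

One comparison remains, on the two barriers: the barrier in electronic energy above the reactant at its lowest located minimum at B3LYP-D3(BJ)/def2-SVP in the gas phase for the cyclobutyl member, 20.7 kcal/mol, and that for the trifluoromethyl member, 21.2 kcal/mol, are about the same.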